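In the reaction as drawn, `C/[N:6]=[C:2](C)/[CH:1]=[C:8](/C)[O:9][C:5](=O)CC#N>>C[N:6](/[C:2](C)=[CH:1]\[C:8](C)=[O:9])[C:5](=O)CC#N`, methyl groups sit on N6, C2 and C8, one hydrogen sits on C1, and C5 is the carbonyl carbon of a cyanoacetyl group, its other carbon neighbour being a methylene carbon that bears the cyano group. As drawn, from left to right, this step is a 1,5-shift of an acyl group from oxygen to nitrogen. The reactant is an enol ester and an imine in one molecule: O9 joins C5 to the alkene carbon C8, C1 is the other alkene carbon, and C1 is bonded to C2, the imine carbon, whose double bond runs to N6. The product is an amide and a ketone in one molecule. Its nitrogen N6 carries three carbons: the methyl carbon, C2 and the amide carbonyl carbon C5. C8 is the ketone carbon, with O9 as its oxygen, and C2 is an alkene carbon. On the product side N6-C5 is the new bond, and O9-C5 is lost. N6-C2 drops to a single bond, and C2-C1 rises to a double bond. C1-C8 drops to a single bond, and C8-O9 rises to a double bond. A reaction energy is the difference between the reactant and the product, each at its lowest located minimum; both levels are run on one set of geometries, from B3LYP-D3(BJ)/def2-SVP; all energies are electronic energies in the gas phase. From B3LYP-D3(BJ)/def2-SVP to B3LYP-D3(BJ)/def2-TZVP this step's reaction energy goes from -13.5 kcal/mol to -13.0 kcal/mol; that is a shift of +0.5 kcal/mol. Within the class, over 156 counted steps, the same change of level shifts the reaction energy by +1.5 kcal/mol in the median, by +0.6 kcal/mol to +2.4 kcal/mol in eight of ten; among those counted, this step lies under that span. As to a further step of the class, add 1.5 kcal/mol to its reaction energy at B3LYP-D3(BJ)/def2-SVP to estimate the one at B3LYP-D3(BJ)/def2-TZVP, give or take 0.9 kcal/mol, that span's farthest reach from its median; such a margin covers the move from one level to the other and says nothing of the error left at the second. On this step: -13.5 kcal/mol plus 1.5 kcal/mol gives -12.0 kcal/mol; the value computed at B3LYP-D3(BJ)/def2-TZVP is -13.0 kcal/mol, a gap of 1.0 kcal/mol, outside the margin.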